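Start with the bonds that have to be made and broken, and read them off the drawing: `C1C[C:4](=[CH2:8])[C:5]1=[CH2:9].C[CH:2]=[S:7]>>C[C@@H:2]1[CH2:9][C:5]2=[C:4](CC2)[CH2:8][S:7]1`. Two new bonds form, C9-C2 and C8-S7. And what has to break? Every pair of atoms joined at the start stays joined, yet the double bonds must give way: C2-S7 drops to a single bond, C9-C5 drops to a single bond, and C4-C8 drops to a single bond. Meanwhile C5-C4 rises to a double bond.

Now take the partners one at a time. The diene is `C1C[C:4](=[CH2:8])[C:5]1=[CH2:9]`, a four-membered ring in which C4 and C5 are neighbours. Each of them carries a methylene end, C8 on C4 and C9 on C5. The dienophile is `C[CH:2]=[S:7]`, where C2 carries a methyl group and a hydrogen and is double-bonded to S7. Trace the new ring with your finger: S7, C2, C9, C5, C4, C8 and back to S7. You have counted six atoms, and the four-membered ring stays attached along the C4-C5 edge.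

Where is the fork, then, if both paths make the same bonds? It lies in which way the methyl group on C2 points as the molecules meet, towards the diene (endo) or away from it (exo). Either way, C2 ends up with four different partners: the methyl group, a hydrogen, S7 and C9. As drawn, the exo path leads to `C[C@@H:2]1[CH2:9][C:5]2=[C:4](CC2)[CH2:8][S:7]1` and the endo path leads to `C[C@H:2]1[CH2:9][C:5]2=[C:4](CC2)[CH2:8][S:7]1`. Compare the two drawings and you will see that they differ in the configuration at C2 alone: they are mirror images, and the hand drawn is arbitrary, since each path gives both.

That leaves three questions open. How far has each path come at its transition state? How high is each barrier? And where do the two transition states differ?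

Before we look at any structure, one convention: the bond orders are of Wiberg's kind, in the IAO basis and the charges are IAO charges, at B3LYP-D3(BJ)/def2-SVP. So how far have the reacting atoms travelled when each path reaches its saddle point? In the calculation, the transition state is early in both paths.

Now for the heights. Here the level is ωB97M-V/def2-TZVP//B3LYP-D3(BJ)/def2-SVP in the gas phase, energies are told in electronic energy and a barrier is measured from the separated molecules, save where something else is named. Put the two paths next to each other, and the barrier in electronic energy above the separated molecules at ωB97M-V/def2-TZVP//B3LYP-D3(BJ)/def2-SVP in the gas phase on the endo path, 9.8 kcal/mol, and that on the exo path, 10.0 kcal/mol, are about the same. How wide is the gap between them? The barrier in electronic energy above the separated molecules at ωB97M-V/def2-TZVP//B3LYP-D3(BJ)/def2-SVP in the gas phase of the exo path and that of the endo path lie 0.2 kcal/mol apart, which counts as about the same. What verdict can you write down from that? The endo path and the exo path lie too close to name a winner. And what about the far end of each path, the two products? The reaction energy in electronic energy between the separate, relaxed molecules of the two sides at ωB97M-V/def2-TZVP//B3LYP-D3(BJ)/def2-SVP in the gas phase on the endo path, -43.5 kcal/mol, and that on the exo path, -43.5 kcal/mol, are about the same.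

Let us go back to the transition states themselves and take them one question at a time. The two paths are about the same in the mean share of their change in bond order that the two forming bonds have made, the charge on C9, the charge on C8 and the charge on C2, all at the transition state. Two things remain for you to inspect, and the first is the balance between the two forming bonds. Do they keep pace with each other? Take the exo structure: at the exo transition state, C9-C2 and C8-S7 are about equally far along. Now bring in the endo structure, using the synchronicity as your measure: the synchronicity at the endo transition state, 0.87, is smaller than that at the exo transition state, 0.96.

The second thing is the sulfur atom, the end of the dienophile that meets the methylene end C8. What charge does it carry on each path? The charge on S7 at the endo transition state, -0.12 e, is more negative than that at the exo transition state, -0.09 e.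

Here is one last pair of barriers for you to weigh: the barrier in electronic energy above the separated molecules at B3LYP-D3(BJ)/def2-SVP in the gas phase on the endo path, 3.2 kcal/mol, and that on the exo path, 3.4 kcal/mol, are about the same.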